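Look at the groups next to the metal in this step: `Cc1cc(C)nc(SCc2cc(=O)c3c[c:1]([I:3])ccc3o2)n1.[Cu:4]<-1([N:2]2C(CCC2)=O)<-[n]2ccccc2-c2[n]1cccc2>>[Cu:4]<-1([N:2]2CCCC2=O)([c:1]2ccc3oc(CSc4nc(C)cc(C)n4)cc(c3c2)=O)(<-[n]2c(cccc2)-c2cccc[n]21)[I:3]`. What sits on Cu4? In the starting complex Cu4 bears bipyridine and a deprotonated pyrrolidinone. An arrow in the drawing is a bond whose two electrons come from the ligand. The energies and coordinates are those of a neural network potential named OrbMol v2. You find the carbonyl of the pyrrolidinone on the carbon next to N2, and the bipyridine closes a chelate ring with Cu4 through both of its nitrogens. In the other molecule, I3 sits on C1 of a benzene ring fused to a pyranone, and an arm of methylene and sulfur joins the pyranone to a pyrimidine bearing methyl groups. Where does that molecule begin? At the start the two drawn molecules lie together as one complex. The aryl halide is not yet bound to Cu4 at the start, and its approach is part of the climb. What happens next? What happens here is the cleavage of an aryl-halogen bond at a neutral copper complex, an oxidative addition. As drawn, Cu4-C1 and Cu4-I3 form while C1-I3 breaks. The complex was taken as a singlet throughout.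

The forecaster had the drawing, the kind of step, the method and a note on the starting form, but no number. The forecaster saw an electron-rich copper centre, fed by the neutral bipyridine and the anionic amide nitrogen N2, yet judged that copper gave up its electrons reluctantly, its d orbitals being low-lying and contracted. The product, crowded with aryl, iodide, amide and both pyridine nitrogens, and with iodide probably in a long apical position, therefore seemed to lie uphill. The forecaster judged that the aryl ring offered some help, for the fused pyranone carbonyl withdrew electrons and lowered the carbon-iodine antibonding orbital, the C1-I3 bond was weak, and no ortho substituent blocked the approach of Cu4 to C1. Against this, the forecaster reckoned that contact between the flat aryl system and the bipyridine, perhaps aided by the sulfur arm or the pyrimidine, deepened the starting minimum. It reasoned further that in the gas phase nothing stabilised the charge moving from metal to iodide at the transition state. From these reasons the forecaster expected a substantial barrier and a product well above the start. The saddle point was pictured as a triangle of Cu4, C1 and I3, late because the step ran uphill, with Cu4-C1 almost formed and C1-I3 far stretched.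

Now to the calculation. OrbMol v2 imitates ωB97M-V/def2-TZVPD, and a small network trained at that level on like steps corrected the electronic energies. Take the energies first. Counting starts at the first minimum, with gas-phase electronic energy. The path takes a climb of 26.9 kcal/mol to the saddle point. The barrier is counted from a single arrangement and conformer of the partners, and a lower one is not ruled out. The guess for the barrier, 27.0 kcal/mol, ended up 0.1 kcal/mol too high. And the end of the path? The second minimum sits 21.6 kcal/mol above the first. From there you face a barrier of 5.3 kcal/mol for the way back. The guess for end minus start, 10.0 kcal/mol, came out 11.6 kcal/mol too low.

How far does the old bond stretch? C1-I3 passes from 2.09 Å in the reactant form to 2.44 Å at the transition state and to 3.05 Å in the product form. The forecast of 2.47 Å for C1-I3 in the transition state was 0.03 Å too long. And the new bond to the aryl carbon? At the saddle point Cu4-C1 is 2.02 Å, in the product form 1.90 Å. For Cu4-C1 at the saddle point the guess, 2.02 Å, equals what was computed. What about the iodide on the metal? Cu4-I3 passes from 2.53 Å in the transition state to 2.49 Å in the product form. And the amide nitrogen? At the transition state Cu4-N2 is 1.98 Å, in the product form 1.90 Å. Finally, what do the angles at Cu4 do? The angle C1-Cu4-I3 runs from 64° at the saddle to 87° in the product form. The angle N2-Cu4-C1 runs from 94° in the transition state to 84° in the product form. The remaining steps of the cycle were not calculated. Copper holds one nitrogen of the chelating ligand only loosely at the end of this step.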